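Exam question: describe how the bonds change along the path of the step `CC(C)(c1ccc(F)cc1)[C:3]#[CH:4].Cl[B:8](Cl)[Cl:7]>>CC(C)(c1ccc(F)cc1)/[C:3](=[CH:4]/[Cl:7])[B:8](Cl)Cl`.

The answer opens at the reactant end with the alkyne `CC(C)(c1ccc(F)cc1)[C:3]#[CH:4]` and the boron halide `Cl[B:8](Cl)[Cl:7]`. In the alkyne, C3 and C4 are joined by a triple bond. C4 is the terminal carbon and carries one hydrogen, while C3 carries a quaternary carbon with two methyl groups and a para-fluorophenyl ring. B8 carries three chlorine atoms, and Cl7 is one of them. On the product side, `CC(C)(c1ccc(F)cc1)/[C:3](=[CH:4]/[Cl:7])[B:8](Cl)Cl` has B8 on C3 and Cl7 on C4, with the two other chlorine atoms still on B8. The ring, its fluorine and the two methyl groups are drawn alike on both sides. Two bonds form, C3-B8 and C4-Cl7, and one breaks, B8-Cl7. C3 and C4 are drawn with a double bond on the product side.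

As drawn, from left to right, this step is a haloboration of an alkyne, boron and the halogen adding to one side over four centres.

Three matters are open: where the transition state lies, how high it stands, and in what sequence the bonds change. Bond orders are Wiberg bond orders in the IAO basis. Unless something else is named, an energy here is an electronic energy at B3LYP-D3(BJ)/def2-SVP in the gas phase and a barrier is counted from the complex of the two partners.

The atoms to look at are C3, B8, C4 and Cl7, and the distances between them. 1% into the stretch of the path in which the bonds change, the electronic energy at B3LYP-D3(BJ)/def2-SVP in the gas phase stands at 9.8 kcal/mol above the complex of the two partners; C3-B8 is 2.53 Å long (bond order 0.10), C4-Cl7 is 2.89 Å long (0.00), B8-Cl7 is 1.78 Å long (1.13).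

Where does the transition state lie along this stretch? The transition state lies at 44% of the stretch of the path in which the bonds change. In the calculation, the climb to it comes out as a 21.7 kcal/mol barrier in electronic energy above the complex of the two partners at B3LYP-D3(BJ)/def2-SVP in the gas phase. Beside that value stands a 24.0 kcal/mol barrier in electronic energy above the complex of the two partners at ωB97M-V/def2-TZVP//B3LYP-D3(BJ)/def2-SVP in the gas phase.

How far have the three changing bonds come there? The three forming and breaking bonds have made 41% of their change in bond order at the transition state, on average: by that measure (under 40% early, over 60% late) it is central; where it lies on the way, in per cent of the stretch, is another measure. At the transition state, how do C3-B8 and C4-Cl7 stand to each other, and how do C3-B8 and B8-Cl7? C3-B8 is further along than C4-Cl7 at the transition state, and C3-B8 is further along than B8-Cl7 at the transition state.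

Do the bonds change together or one after the other over the whole stretch? Along the path C4-Cl7 lags behind C3-B8, and along the path C3-B8 changes before B8-Cl7. Along the path C4-Cl7 and B8-Cl7 change together. The path runs in one stage.

At what point of the stretch does each bond reach the middle of its change? C3-B8 has made half of its change by 33% of the stretch of the path in which the bonds change, C4-Cl7 has made half of its change by 56% of that stretch, and B8-Cl7 has made half of its change by 60% of that stretch.

The atom to look at next is Cl7, drawn on B8 on the reactant side and on C4 on the product side. 76% into the stretch of the path in which the bonds change, the electronic energy at B3LYP-D3(BJ)/def2-SVP in the gas phase stands at 7.8 kcal/mol above the complex of the two partners; C3-B8 is 1.57 Å long (bond order 0.90), C4-Cl7 is 1.92 Å long (0.87), B8-Cl7 is 2.24 Å long (0.39).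

From the point at 76% of that stretch the energy has 19.8 kcal/mol yet to fall to the minimum at the product end of the path. The calculation gives a -12.0 kcal/mol reaction energy in electronic energy between the minima at the two ends of the path at B3LYP-D3(BJ)/def2-SVP in the gas phase.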